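`C[Si](C)(C)O/[C:4](=[CH:7]/[O:3][C:8](C)=O)[C:6](C)=[O:9]>>C[Si](C)(C)O/[C:4]([CH:7]=[O:3])=[C:6](\C)[O:9][C:8](C)=O`

`COC(OC)/[C:4](=[CH:7]/[O:3][C:8](C)=O)[C:6](C)=[O:9]>>COC(OC)/[C:4]([CH:7]=[O:3])=[C:6](\C)[O:9][C:8](C)=O`

As drawn, from left to right, either reaction is a 1,5-shift of an acyl group between the two oxygens of an enol ester of a 1,3-dicarbonyl compound.

Both reactions share the same five-atom chain, O3, C7, C4, C6, O9, and the same acetyl group, whose carbonyl carbon C8 is bonded to O3 in the reactant. In the trimethylsiloxy member and the dimethoxymethyl member alike, C7 carries one hydrogen and O3 and is double-bonded to C4, while C6 is a ketone carbon with a methyl group and the carbonyl oxygen O9. In the same step O9-C8 forms and O3-C8 breaks. C7-O3 rises to a double bond, O9-C6 drops to a single bond, C6-C4 rises to a double bond and C4-C7 drops to a single bond. The one group that is changed stands on C4: the trimethylsiloxy group, joined through its oxygen, or the dimethoxymethyl group, joined through a carbon that bears two methoxy groups. C4 belongs to neither O9-C8 nor O3-C8; it stands next to C6 and C7, the carbons that carry O9 and O3. Each product is again an enol ester, now through O9 on C6, and C7 has become an aldehyde carbon, with the changed group still on C4.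

A barrier means, for both members, the height above the reactant at its lowest located minimum; all barriers here come from one level, B3LYP-D3(BJ)/def2-SVP, in the gas phase; no lower barrier is named where the two lie within 1.0 kcal/mol; both kinds of energy are asked on one set of geometries, optimised at B3LYP-D3(BJ)/def2-SVP, with the harmonic frequencies from there; the zero-point-corrected energy is the electronic energy plus the zero-point energy of the harmonic vibrations.

The barriers in electronic energy are 18.6 kcal/mol for the trimethylsiloxy member and 13.2 kcal/mol for the dimethoxymethyl member; the gap is 5.4 kcal/mol, and the lower barrier is the dimethoxymethyl member's.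

The trimethylsiloxy member comes to a barrier of 18.0 kcal/mol in the zero-point-corrected energy, the dimethoxymethyl member to one of 12.8 kcal/mol, a gap of 5.2 kcal/mol with the dimethoxymethyl member as the lower.

Between electronic energy and the zero-point-corrected energy the two barriers move by -0.6 kcal/mol (the trimethylsiloxy member) and -0.4 kcal/mol (the dimethoxymethyl member); the gap, the dimethoxymethyl member's barrier less the trimethylsiloxy member's, goes from -5.4 kcal/mol to -5.2 kcal/mol: a move of 0.2 kcal/mol.

Across 311 counted pairs of 235 reactions in this class, a barrier's move has a median size of 0.6 kcal/mol, a gap's move one of 0.2 kcal/mol, and eight of ten gaps move by no more than 0.3 kcal/mol; the order that is called in electronic energy, in 175 pairs, stands in the zero-point-corrected energy in 168, is turned round in none and is too close to call in 7; this pair is among those counted.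

With a further pair of the class in view, what the gap is in electronic energy serves as the estimate in the zero-point-corrected energy, and 0.3 kcal/mol is what eight of ten keep within; the barriers themselves move at least twice as far: 0.6 kcal/mol in the median against 0.2 kcal/mol; the 0.3 kcal/mol comes from the spread of the gaps' moves and holds nothing of the error of the harmonic treatment.

Here the gap moves by 0.2 kcal/mol and so lies within the 0.3 kcal/mol that eight of ten keep; the order of the two holds, with the dimethoxymethyl member the lower in electronic energy as in the zero-point-corrected energy.

How often such an estimate holds was counted on some computed cases of the class; for further cases it may hold less often.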